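`CCC(=O)/[CH:5]=[CH:4]\C.C[C:2](=[O:3])[O:7][OH:1]>>CCC(=O)[C@@H:5]1[C@H:4](C)[O:1]1.C[C:2]([OH:3])=[O:7]`

`C[Si](C)(C)/[CH:5]=[CH:4]\C.C[C:2](=[O:3])[O:7][OH:1]>>C[Si](C)(C)[C@H:5]1[C@@H:4](C)[O:1]1.C[C:2]([OH:3])=[O:7]`

The two reactions shown share their class: either one, taken from left to right as drawn, is an epoxidation of an alkene by a peracid (the Prilezhaev reaction).

The single change between the two structures is the group on C5: the propanoyl member carries a propanoyl group there, the trimethylsilyl member a trimethylsilyl group. In each member the left-hand side holds two molecules: an alkene with a methyl group on C4 and the varied group on C5, and the peracid, in which O1 stands between O7 and H1, and C2 bears O3 and O7. The right-hand side also holds two molecules, an epoxide and acetic acid. The epoxide has a three-membered ring of two carbons and one oxygen. The bonds that change are common to both members: C4-O1, C5-O1 and H1-O3 are new on the right-hand side, and O1-H1 and O1-O7 are gone. C4-C5 drops to a single bond, C2-O3 drops to a single bond, and O7-C2 rises to a double bond. The varied group sits directly on C5, an atom whose bonds change, on each side: on an alkene carbon on the left-hand side and on a ring carbon on the right-hand side. The propanoyl group is bonded to C5 through its carbonyl carbon, the trimethylsilyl group through silicon.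

Lower means further towards the negative; at 1.0 kcal/mol or less apart, two reaction energies are too close to call; the four reaction energies are electronic energies, computed for the gas phase; at neither level is a structure relaxed again: reactants and products stand as optimised at B3LYP-D3(BJ)/def2-SVP; a reaction energy is, for both members, the difference between the separate, relaxed molecules of the two sides, left-hand side subtracted from right-hand side.

The propanoyl member's reaction energy at B3LYP-D3(BJ)/def2-SVP amounts to -46.0 kcal/mol, the trimethylsilyl member's to -46.4 kcal/mol; neither is named as the lower, since 0.4 kcal/mol is too close to call.

Taken at ωB97M-V/def2-TZVP, the reaction energy is -49.5 kcal/mol in the propanoyl member's case and -48.2 kcal/mol in the trimethylsilyl member's; the propanoyl member's reaction energy is the lower of the two, by 1.3 kcal/mol.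

The difference, the trimethylsilyl member's reaction energy less the propanoyl member's, is itself a reaction energy: that of a formal exchange, the trimethylsilyl member's reaction run forwards and the propanoyl member's run backwards.

From B3LYP-D3(BJ)/def2-SVP to ωB97M-V/def2-TZVP, -3.5 kcal/mol is the shift of the propanoyl member's reaction energy and -1.8 kcal/mol that of the trimethylsilyl member's: the difference goes from -0.4 kcal/mol to +1.3 kcal/mol, a change of 1.7 kcal/mol.

From 412 reactions of this class 570 pairs were formed and counted: a pair's difference changes by a median of 0.2 kcal/mol, against 1.8 kcal/mol for a reaction energy alone, both as sizes; in eight pairs out of ten the change is 0.5 kcal/mol or less; a lower member can be named at B3LYP-D3(BJ)/def2-SVP in 314 pairs: at ωB97M-V/def2-TZVP the same member is lower in 289, the other in none, and the call is too close in 25; this pair is one of the pairs counted for the class.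

Looking ahead to the next pair of this class, the difference at ωB97M-V/def2-TZVP can be put equal to the one at B3LYP-D3(BJ)/def2-SVP, a rule that is off by 0.5 kcal/mol or less eight times out of ten; the ranking is kept in 289 of 314 ranked pairs; one reaction energy alone shifts by 1.8 kcal/mol in the median, at least double the 0.2 kcal/mol of a difference; the accuracy of either level is not what these counts test.

Carried over unchanged, this pair's difference would be off by 1.7 kcal/mol, outside the 0.5 kcal/mol allowed; the call is too close at B3LYP-D3(BJ)/def2-SVP; at ωB97M-V/def2-TZVP the lower reaction energy belongs to the propanoyl member.

How often such an estimate holds was counted on some computed cases of the class; for further cases it may hold less often.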